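Put yourself where the forecaster stood, with nothing but the structures in front of you: `C[Si](C)(C)O[C:7]1=[CH:9][CH2:8][S:1](=O)(=O)[C@@H:5]1C>>C[Si](C)(C)O/[C:7](=[CH:5]\C)[CH:9]=[CH2:8].O=[S:1]=O`.

The step drawn here, read from left to right, is a cheletropic loss of sulfur dioxide from a 3-sulfolene to a diene.

The forecaster reasoned that the two bonds to sulfur would differ from each other. What could separate them? Read the ring with me. It has five atoms: S1, C5, C7, C9 and C8. S1 carries two oxygens, C5 carries a methyl group, C7 carries the silyloxy group, and C7 and C9 share the ring's double bond. Now read across the arrow. C5-S1 and C8-S1 break, and the sulfur leaves with its two oxygens. C5-C7 rises to a double bond, C9-C8 rises to a double bond, and C7-C9 drops to a single bond. C5, C7, C9 and C8 end up as the four-carbon chain of the diene.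

The forecaster expected electron density to develop at C5 as its bond to sulfur stretched. It reasoned that the methyl group and the neighbouring oxygen-substituted double bond would stabilise that density, a mistake in the case of the methyl group, which is an electron donor. The forecaster mistakenly pictured C8 as a plain methylene with no such help, though C8 is allylic to the same double bond. What should the transition state look like, then? The forecaster concluded that the step would be concerted but asynchronous, with C5-S1 stretched further than C8-S1. Both bonds should be well extended there, and neither should be severed yet. The forecaster judged that the diene would be partly formed with the leaving group still within bonding reach. It concluded that the transition state would be central. And the barrier? The forecaster reasoned that the silyloxy and methyl groups should lower it relative to the bare ring.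

Now put the forecast aside and open the calculation. Begin with the intact ring, where the optimised structure has C5-S1 at 1.85 Å at the reactant end of the path and C8-S1 at 1.84 Å. How far has the bond at the methyl-bearing carbon stretched at the saddle point? The calculation finds C5-S1 at 2.08 Å at the transition state. The forecast of 2.45 Å for C5-S1 was 0.37 Å too long. Now take the bond at the methylene end, where you read C8-S1 at 2.38 Å. The forecast of 2.30 Å for C8-S1 was 0.08 Å too short, which counts as a hit. Set the two side by side: C8-S1 at the transition state, 2.38 Å, is longer than C5-S1, 2.08 Å. The forecast that C5-S1 would be stretched further than C8-S1 does not hold.

Lengths are one measure, and bond orders are another. Here, the charges are IAO charges and the bond orders are of Wiberg's kind, in the IAO basis, at B3LYP-D3(BJ)/def2-SVP. The saddle point carries a bond order of 0.50 for C5-S1 at the transition state and a bond order of 0.33 for C8-S1. Along the carbon chain you find a bond order of 1.17 for C5-C7, a bond order of 1.39 for C9-C8 and a bond order of 1.44 for C7-C9. How far has each breaking bond come? C5-S1 stands at 36% of its change in bond order, and C8-S1 stands at 57% of its change in bond order. At the transition state, C8-S1 is further along than C5-S1. On average the two breaking bonds stand at 46% of their change in bond order at the transition state, and the calculation adds a synchronicity of 0.77 at the transition state. What kind of transition state do you have in front of you? The blind forecast that the transition state would be central holds: this is a central transition state.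

What does the path look like around it? The path runs in two stages through a single transition state, with no minimum between them. The motion across the saddle point appears as a single imaginary frequency of 282i cm-1. How is that motion shared out? C5-S1 makes up 27% of the stretching of the two breaking bonds in the imaginary mode, and C8-S1 makes up 73% of the stretching of the two breaking bonds in the imaginary mode.

Turn to charge now, and compare each atom with itself. On the sulfur the calculation gives 1.90 e on S1 at the reactant end of the path and 1.53 e on S1 at the transition state. The methylene carbon has -0.43 e on C8 at the reactant end of the path and -0.30 e on C8 at the transition state. The methyl-bearing carbon has -0.29 e on C5 at the reactant end of the path and -0.23 e on C5 at the transition state. By these charges, the forecast that electron density would develop at C5 does not hold.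

That leaves the energy, the last question on your list. Barriers are counted from the minimum at the reactant end of the path; unless something else is named they are given in free energy (harmonic, 1 atm), in the gas phase, at PBE0-D3(BJ)/def2-TZVP//B3LYP-D3(BJ)/def2-SVP. Where do the two ends of the path stand? Between them you find a 13.4 kcal/mol reaction energy in free energy (harmonic, 1 atm) between the minima at the two ends of the path at PBE0-D3(BJ)/def2-TZVP//B3LYP-D3(BJ)/def2-SVP in the gas phase. And how high is the pass? The climb comes out as a 27.1 kcal/mol barrier in free energy (harmonic, 1 atm) above the minimum at the reactant end of the path at PBE0-D3(BJ)/def2-TZVP//B3LYP-D3(BJ)/def2-SVP in the gas phase. The blind forecast of 32.0 kcal/mol for the barrier in free energy (harmonic, 1 atm) above the minimum at the reactant end of the path at PBE0-D3(BJ)/def2-TZVP//B3LYP-D3(BJ)/def2-SVP in the gas phase was 4.9 kcal/mol too high.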